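`CS[C:8]1=[CH:10][C@:4]2(c3ccccc3)[CH:7]=[CH:1][C@H:6]1[C:2](=O)[O:9]2>>O=[C:2]=[O:9].CS[c:8]1[cH:6][cH:1][cH:7][c:4](-c2ccccc2)[cH:10]1`

`O=[C:2]1[C@H:6]2[CH:1]=[CH:7][C@@:4](c3ccccc3)([O:9]1)[CH:10]=[C:8]2CO>>O=[C:2]=[O:9].OC[c:8]1[cH:6][cH:1][cH:7][c:4](-c2ccccc2)[cH:10]1`

The two reactions drawn here belong to one class: read from left to right, each is a retro-Diels-Alder loss of carbon dioxide from the bicyclic adduct of a 2-pyrone and an alkyne.

Both reactions share one bicyclic core and one phenyl group. In the methylthio member and the hydroxymethyl member alike, a six-membered carbon ring runs C4, C7, C1, C6, C8, C10, with double bonds at C1-C7 and C8-C10. C4 carries the phenyl group and C6 carries one hydrogen, and these two ring atoms are bridged by O9 and C2, where C2 also holds a carbonyl oxygen. C4 is bonded to O9, and C6 is bonded to C2. Two bonds break, C6-C2 and C4-O9, and none forms as drawn. O9-C2 rises to a double bond, and O9 and C2, with the carbonyl oxygen, leave as carbon dioxide. The six remaining ring carbons make a benzene ring, and the phenyl group stays on C4.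

The one change is the group on C8: a methylthio group, bonded through sulfur, in the methylthio member, and a hydroxymethyl group, bonded through its methylene carbon, in the hydroxymethyl member. C8 is an end of the C8-C10 double bond, and neither breaking bond touches it. It stands directly next to C6, an end of the breaking C6-C2 bond, and C10 separates it from C4, an end of the breaking C4-O9 bond. The second product of each member is a biphenyl with its group on C8, and C10 lies between that carbon and C4, which carries the phenyl ring.

Either member's barrier starts from the reactant at its lowest located minimum; which barrier is the lower is said only for gaps over 1.0 kcal/mol; both media use one set of geometries, optimised in the gas phase; every barrier below is an electronic energy at B3LYP-D3(BJ)/def2-SVP.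

The barriers in the gas phase are 9.4 kcal/mol for the methylthio member and 10.2 kcal/mol for the hydroxymethyl member: 0.8 kcal/mol apart, and so too close to call.

The methylthio member comes to a barrier of 8.4 kcal/mol in a conductor-like polarizable continuum model of toluene, the hydroxymethyl member to one of 10.1 kcal/mol; the gap is 1.7 kcal/mol, and the lower barrier is the methylthio member's.

Set against the gas phase, the conductor-like model of toluene moves the methylthio member's barrier by -1.0 kcal/mol and the hydroxymethyl member's by -0.1 kcal/mol; the hydroxymethyl member's barrier less the methylthio member's makes a gap of +0.8 kcal/mol before the change and of +1.7 kcal/mol after, a move of 0.9 kcal/mol.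

With 329 pairs of 247 reactions of this class counted, the same change of medium moves a barrier by 0.5 kcal/mol in the median and a pair's gap by 0.2 kcal/mol, sizes without sign; eight of ten gaps move by 0.4 kcal/mol or less; of the 129 pairs with a called gap in the gas phase the order is the same in the conductor-like model of toluene for 115, the other way round for none and too close to call for 14; this pair is one of those counted.

Turning to a further pair of the class, take the gap in the gas phase as the estimate of the gap in the conductor-like model of toluene, usually to within 0.4 kcal/mol; a single barrier is another matter: its median move, 0.5 kcal/mol, is at least twice the gap's, 0.2 kcal/mol; what is counted is what the change of medium does to a pair's gap, not the error of the continuum model.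

Worked on this pair: a move of 0.9 kcal/mol, beyond the allowance of 0.4 kcal/mol; and an order that cannot be called in the gas phase is called in the conductor-like model of toluene: the lower barrier is the methylthio member's.

How often such an estimate holds was counted on some computed cases of the class; for further cases it may hold less often.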